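The forecaster thought at once of a sigmatropic shift of an allyl vinyl ether. The starting ether is `C1CCC([C@H:6]([O:8][CH:1]=[CH2:7])[CH:4]=[CH2:9])C1` and the aldehyde that comes out of it is `C1CCC(/[CH:6]=[CH:4]\[CH2:9][CH2:7][CH:1]=[O:8])C1`. Reading the two drawings side by side gives the bookkeeping. O8 is bonded to C6 on one side and to the vinyl carbon C1 on the other. C6 carries the cyclopentyl ring and the vinyl group made of C4 and C9. In the product C7-C9 is a new bond and O8-C6 is lost. C1-O8 rises to a double bond, which is the aldehyde carbonyl, and C6-C4 rises to a double bond, which is the cis alkene next to the cyclopentyl ring. C7-C1 drops to a single bond and C4-C9 drops to a single bond. The six reacting atoms close up into a ring at the transition state, and on the path studied here that ring is a boat.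

The forecaster reasoned that the alkyl group on C6 would steady the partial positive character building there as the carbon-oxygen bond loosens. It expected a somewhat dissociative transition state, in which the breaking bond would stretch rather far and the forming carbon-carbon bond would stay comparatively long. For the barrier the forecaster assumed the value of a plain chair rearrangement as its starting point. It thought the alkyl group on C6 would take a little off that value. The boat was expected to add to it through eclipsing of the two ends of the reacting array. The cyclopentyl group, placed as the cis alkene demands, was expected to eclipse the vinyl part of the ring and add further cost. The forecaster judged that breaking and forming would both be roughly midway, and it concluded that the transition state would be central.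

Now to the optimised saddle point, starting with its geometry. The carbon-oxygen bond begins from an O8-C6 distance of 1.44 Å at the reactant end of the path. At the top of the path the structure has an O8-C6 distance of 2.02 Å at the transition state. On this breaking bond, the forecast of 2.00 Å for O8-C6 was 0.02 Å too short, which counts as a hit. The carbon-carbon bond is the other one to look at, and it ends as a C7-C9 distance of 1.54 Å at the product end of the path. The saddle point shows a C7-C9 distance of 2.46 Å at the transition state. The forecast of 2.30 Å for C7-C9 was 0.16 Å too short.

Lengths alone do not say how much bonding is left or already there. For that a convention is needed: charges are IAO charges and bond orders are Wiberg bond orders in the IAO basis, at B3LYP-D3(BJ)/def2-SVP. The analysis assigns an O8-C6 bond order of 0.35 at the transition state and a C7-C9 bond order of 0.28. Turned into progress, O8-C6 has covered 62% of the way to its product bond order, while C7-C9 has covered 28% of the way to its product bond order. The forming bond is thus less far along than the forecaster's guess of roughly midway. The four bonds that only change their order come with a C1-O8 bond order of 1.43, a C6-C4 bond order of 1.37 and a C7-C1 bond order of 1.52. The remaining one has a C4-C9 bond order of 1.56. The two forming and breaking bonds have made 45% of their change in bond order on average. Regarding where the saddle point lies along the way, the blind forecast that the transition state would be central holds: the transition state is central.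

The vibration that carries the molecule over the top is a single imaginary frequency of 375i cm-1. Both bonds take part in it: of the stretching of the two forming and breaking bonds in the imaginary mode, C7-C9 makes up 53%, and of the stretching of the two forming and breaking bonds in the imaginary mode, O8-C6 makes up 47%. As for the course of the whole rearrangement, the path runs in one stage.

What remains is the energy. For everything that follows, the level is PBE0-D3(BJ)/def2-SVP//B3LYP-D3(BJ)/def2-SVP in the gas phase and the energies are given in electronic energy, unless something else is named; a barrier is counted from the reactant at its lowest located minimum. The aldehyde side comes with a -19.0 kcal/mol reaction energy in electronic energy between the separate, relaxed molecules of the two sides at PBE0-D3(BJ)/def2-SVP//B3LYP-D3(BJ)/def2-SVP in the gas phase. The climb through the boat comes out as a 33.7 kcal/mol barrier in electronic energy above the reactant at its lowest located minimum at PBE0-D3(BJ)/def2-SVP//B3LYP-D3(BJ)/def2-SVP in the gas phase. Set against that number, the blind forecast of 33.0 kcal/mol for the barrier in electronic energy above the reactant at its lowest located minimum at PBE0-D3(BJ)/def2-SVP//B3LYP-D3(BJ)/def2-SVP in the gas phase was 0.7 kcal/mol too low, which counts as a hit.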